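What do I have in front of me? `OCC#C[C@@H:4]1[NH:6][CH2:8]1>>OC[C+]=C=[C-:4][NH:6][CH3:8]` is the first reaction, and `C[C:10]1(C)O[C:1](O)=[CH:2][C:9]1=[O:12]>>C[C:10]1(C)O[C:1]1(O)[CH:2]=[C:9]=[O:12]` is the second reaction. I read the drawings and nothing else for now.

I take the first reaction. What goes in is a small ring with a side chain. The ring has three members: two carbons and one nitrogen. The nitrogen is N6, and it bears a hydrogen. The ring carbons are C4 and C8. C8 is a methylene carbon. C4 bears H4 and the side chain. The side chain is an alkyne that ends in a hydroxymethyl group.

Now I look for what changes. H4 moves from one ring carbon to the other. C4-H4 breaks. C8-H4 forms. C4-C8 breaks as well, and the ring is open. I commit to that list of three bonds.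

What stands at the end? N6 still links C4 and C8, and it keeps its hydrogen. C8 has become a methyl group on N6. C4 now sits at the head of a row of three carbons joined by two double bonds. The two alkyne carbons make up the rest of that row. The drawing puts a formal minus on C4 and a formal plus on the carbon at the far end of the row. The hydroxymethyl group hangs on that far carbon, unchanged. At the start, C4 is a drawn stereocentre. At the end it is none.

In the opening drawing, hydrogens sit on the hydroxy oxygen, on the carbon beside it, on C4, on N6 and on C8. The calculation walks the first reaction from the closed ring to the open chain. The level is ωB97M-V/def2-TZVP on geometries from B3LYP-D3(BJ)/def2-SVP in the gas phase throughout; each barrier is counted from the minimum at the reactant end of the path. Temperature 298.15 K; zero-point and thermal terms from a frequency calculation at B3LYP-D3(BJ)/def2-SVP. The barrier of the first reaction, kind by kind, in kcal/mol: 73.5 (electronic energy), 69.4 (with zero-point energy), 69.6 (enthalpy), 69.5 (free energy, harmonic, 1 atm), 69.4 (free energy, low modes after Grimme, 1 M).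

The second drawing starts from a ring of five members: four carbons and one oxygen. C10 carries two methyl groups and stands next to the ring oxygen. C1 stands on the other side of that oxygen and bears a hydroxy group. A ring double bond joins C1 to C2, and C2 bears a hydrogen. C9 closes the ring between C2 and C10. It is a ketone carbon, with O12 as its oxygen.

What changes here? C10-C9 breaks. C10-C1 forms. The ring of five is gone. In its place stands a ring of three members: two carbons and one oxygen. C1 and C10 are those two carbons, and the oxygen is the old ring oxygen. C1-C2 drops to a single bond. C9-C2 rises to a double bond. C2, C9 and O12 now stand in a row joined by two double bonds, hanging off C1. The hydroxy group stays on C1 and the methyl groups stay on C10. Every hydrogen in this drawing sits on a methyl group, on C2 or on the hydroxy oxygen, at both ends of the drawing. For the second reaction, in kcal/mol: 77.6 in electronic energy, 74.8 with zero-point energy, 75.0 as an enthalpy, 74.7 as a free energy (harmonic, 1 atm), 74.7 as a free energy (low modes after Grimme, 1 M). Moving the standard state from 1 atm to 1 M leaves both free-energy barriers as they are: in each reaction one species goes in and one saddle point comes out. Apart from the standard state, the last step moves the first reaction's barrier by -0.1 and the second's by 0.0 kcal/mol: the low modes' treatment after Grimme.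

I put the two drawings next to each other. Both start from a ring, and both lose a carbon-carbon bond of that ring. Both keep a hydroxy group. Both end with a row of three atoms joined by two double bonds: all carbon in the first reaction, ending in oxygen in the second. The first reaction ends as an open chain with formal charges in its drawing. The second ends with a ring of three and no formal charges. The ring of the first has a nitrogen in it, the rings of the second an oxygen. The side groups differ too: an alkyne chain in one, two methyl groups in the other. Side by side, then, in the first reaction a hydrogen is among the atoms whose bonds form or break, in the second reaction none is; both start from one molecule and end as one; the two are paired because their electronic barriers lie within 5.0 kcal/mol, their heavy atoms within three, they share no molecule and are not of one class. The second reaction's barrier is the higher in both: by 4.1 kcal/mol in electronic energy and by 5.3 kcal/mol in free energy (low modes after Grimme, 1 M), a gap wider by 1.2 kcal/mol. Zero-point energy gives -1.3, the step to enthalpy 0.0, the step to free energy +0.2 and the last step -0.1 kcal/mol to the first reaction's barrier less the second's; a plus raises the first reaction's barrier against the second's. No other step moves the gap as far as zero-point energy does; among pairs of this kind (a hydrogen at the changing bonds in one reaction alone; both from one molecule to one) chosen as this one is, computed alike, in which one step leads at all, it is that step in 74 of every 100. With zero-point energy the first reaction's barrier changes by -4.1 and the second reaction's by -2.8 kcal/mol: the lower step is the first reaction's.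

Back in the drawing with the nitrogen ring, C4-H4 breaks, and it sits on the ring carbon that carries the alkyne chain. The drawings show seven bonds to hydrogen at the start of the first reaction and eight at the start of the second. The first reaction has seven modes above 2,500 cm-1 in the reactant and six at the saddle point; the second has eight and eight; in both the first count equals the number of bonds to hydrogen atoms; C4-H4, the one bond to hydrogen that breaks in the first reaction, stands beside one such mode that is missing at its saddle point; the second reaction has no bond to hydrogen that breaks and keeps every such mode. The modes above 2,500 cm-1 move the first reaction's barrier by -4.6 and the second's by -0.4 kcal/mol: the first reaction's part is the lower; all other modes together move the first's by +0.5 and the second's by -2.4 kcal/mol. As in 79 of 100 pairs of this kind, the reaction with a hydrogen among the atoms whose bonds form or break has the lower zero-point step; this share is counted over all pairs of the kind, and asks only which zero-point step is the lower. The modes above 2,500 cm-1 are the stretches of the bonds to hydrogen; in the first reaction the hydrogen whose bond breaks has no such stretch at the saddle point, and that stretch's zero-point energy comes off the barrier; of the gap of 4.2 kcal/mol that the modes above 2,500 cm-1 put between the two zero-point steps, all other modes together close 2.9 kcal/mol again.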